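`COC(=O)C[N+:5](=[CH2:6])[O-:9].C[CH:3]=[CH2:2]`

Let us put on the board the ring of five atoms in which the bonds change, N5, C6, C2, C3 and O9, and write the reaction beside it: `COC(=O)C[N+:5](=[CH2:6])[O-:9].C[CH:3]=[CH2:2]>>COC(=O)C[N:5]1[CH2:6][CH2:2][C@@H:3](C)[O:9]1`. The step drawn here, read from left to right, is a 1,3-dipolar cycloaddition of a nitrone to an alkene.

We take the left side slowly. In the nitrone `COC(=O)C[N+:5](=[CH2:6])[O-:9]`, N5 is joined to three atoms: to C6, a methylene end, by a double bond; to O9 by a single bond; and to a methylene carbon that carries the ester group. N5 bears the formal positive charge and O9 the formal negative charge. The alkene `C[CH:3]=[CH2:2]` has two carbons joined by a double bond: C2 is a terminal methylene, and C3 carries the methyl group and one hydrogen.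

Now the right side. In `COC(=O)C[N:5]1[CH2:6][CH2:2][C@@H:3](C)[O:9]1` our five atoms are closed into one ring, and the formal charges are gone. C6 is bonded to C2, and O9 is bonded to C3. N5 still holds C6 and O9, and the carbon with the ester group stays outside the ring, on N5. The methyl group stays on C3, which is now a stereocentre.

Reading the two sides against each other, we see that two bonds form: C6-C2 and O9-C3. C6-N5 drops to a single bond, and C2-C3 drops to a single bond. N5-O9 is drawn as a single bond on both sides. This path is endo, with the methyl group as the reference group.

For the numbers to come, what follows is electronic energy at B3LYP-D3(BJ)/def2-SVP in the gas phase, with each barrier counted from the complex of the two partners, wherever nothing else is named. Likewise, the charges are IAO charges and the bond orders are of Wiberg's kind, in the IAO basis. Along the path the bonds change in one stage.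

We take the reactant side of the path and put our eyes on C6 and C2, then on O9 and C3. At 3% of the stretch of the path in which the bonds change, the electronic energy at B3LYP-D3(BJ)/def2-SVP in the gas phase is 4.0 kcal/mol above the complex of the two partners, with C6-C2 at 2.76 Å (bond order 0.06), O9-C3 at 2.61 Å (0.06).

Now we move our finger along the path to the saddle point, staying with the same four atoms. Where on the path does the transition state lie, and what do C6-C2 and O9-C3 look like there? At 47% of that stretch the energy is 12.1 kcal/mol, with C6-C2 at 2.19 Å (bond order 0.38), O9-C3 at 2.19 Å (0.30).

How high is the barrier? In the calculation we have a barrier of 12.1 kcal/mol at B3LYP-D3(BJ)/def2-SVP in the gas phase, in electronic energy, above the complex of the two partners, and right beside it a barrier of 15.6 kcal/mol at ωB97M-V/def2-TZVP//B3LYP-D3(BJ)/def2-SVP in the gas phase, in electronic energy, above the complex of the two partners.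

How far have the two forming bonds come at the transition state? The two forming bonds have made 36% of their change in bond order at the transition state, on average: by that measure (under 40% early, over 60% late) it is early; where it lies on the way, in per cent of the stretch, is another measure.

The path goes on beyond the point at 47% of the stretch of the path in which the bonds change: the energy there is still 41.1 kcal/mol above the minimum at the product end of the path. For the whole step we write a -29.0 kcal/mol reaction energy at B3LYP-D3(BJ)/def2-SVP in the gas phase, in electronic energy, between the minima at the two ends of the path.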